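The drawing in front of me: `O=[c:4]1[o:9][c:2](-c2ccc(-c3ccccc3F)cc2)[n:1][s:8]1>>O=[C:4]=[O:9].Fc1ccccc1-c1ccc([C:2]#[N+:1][S-:8])cc1`.

On seeing this ring the forecaster thought that one uneven motion should open it. I read the structures before going on. The ring has five atoms: C4, O9, C2, N1 and S8. C4 carries the exocyclic oxygen. C2 carries the aryl group. C2-O9 and S8-C4 break, and the drawing shows no bond that forms. C4 and O9 leave with the exocyclic oxygen. C2, N1 and S8 stay joined in a chain.

The step drawn here, read from left to right, is a loss of carbon dioxide from a 1,3,4-oxathiazol-2-one to a nitrile sulfide.

Now I follow the forecaster's line, one step at a time. The forecaster pictured S8-C4 as a long soft bond to a carbon on its way to carbon dioxide. The forecaster expected that bond to stretch first and furthest. The forecaster pictured C2-O9 as a shorter bond conjugated with the ring carbon-nitrogen double bond and the aryl group. That bond should lag, since the triple bond between C2 and N1 should develop only as the oxygen departs. The forecaster reasoned that the nitrile sulfide would be a high-energy dipole. The forecaster judged that cost to be only partly paid back at the transition state. The forecaster inferred a barrier from that cost. The forecaster reasoned that the overall reaction would be roughly balanced in enthalpy. One bond should be well along and the other only partly. The forecaster concluded that the transition state would be central.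

That is the whole forecast. I commit to checking it in order, and I begin with energy.

Energies are given in free energy (harmonic, 1 M) at ωB97M-V/def2-TZVP//B3LYP-D3(BJ)/def2-SVP in the gas phase, unless something else is named, and a barrier is counted from the reactant at its lowest located minimum.

I take the two sides of the drawing and get a reaction energy in free energy (harmonic, 1 M) between the separate, relaxed molecules of the two sides at ωB97M-V/def2-TZVP//B3LYP-D3(BJ)/def2-SVP in the gas phase that comes to 9.7 kcal/mol. That is uphill even with entropy favouring the split, so at this level the reaction lies above the forecaster's guess of a rough balance in enthalpy.

Now the climb itself. The calculation gives a barrier of 38.0 kcal/mol in free energy (harmonic, 1 M) above the reactant at its lowest located minimum at ωB97M-V/def2-TZVP//B3LYP-D3(BJ)/def2-SVP in the gas phase. The blind forecast of 34.0 kcal/mol for the barrier in free energy (harmonic, 1 M) above the reactant at its lowest located minimum at ωB97M-V/def2-TZVP//B3LYP-D3(BJ)/def2-SVP in the gas phase was 4.0 kcal/mol too low.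

Next I want the geometry, one bond at a time. I start with the carbon-oxygen bond. The ring has C2-O9 at 1.37 Å at the reactant end of the path, then the optimised structure has C2-O9 at 2.05 Å at the transition state. The forecast of 1.85 Å for C2-O9 was 0.20 Å too short.

Now the sulfur-carbon bond. The computed path has S8-C4 at 1.79 Å at the reactant end of the path, then S8-C4 at 2.20 Å at the transition state. The forecast of 2.35 Å for S8-C4 was 0.15 Å too long, which counts as a hit.

Lengths alone leave me short of a scale, so I move to bond orders and charges. Charges are IAO charges and bond orders are Wiberg bond orders in the IAO basis, at B3LYP-D3(BJ)/def2-SVP.

What do the breaking bonds look like on that scale? The optimised structure has C2-O9 with a bond order of 0.27 at the transition state and S8-C4 with a bond order of 0.52. Then I check the two bonds that stay, C2-N1 with a bond order of 2.22 and C4-O9 with a bond order of 1.55.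

Now the charges, each atom set beside itself. I put S8 with a charge of 0.35 e at the reactant end of the path beside S8 with a charge of 0.10 e at the transition state. The carbon leaving with the oxygens comes next: C4 with a charge of 0.37 e at the reactant end of the path, set beside C4 with a charge of 0.52 e at the transition state. The ring oxygen shows O9 with a charge of -0.30 e at the reactant end of the path, set beside O9 with a charge of -0.43 e at the transition state.

How far has each bond come? C2-O9 stands at 74% of its change in bond order, and S8-C4 stands at 50% of its change in bond order. Along the path S8-C4 lags behind C2-O9. The forecast that S8-C4 would stretch first and furthest does not hold. The calculation reports a synchronicity of 0.81 at the transition state. The path runs in one stage. On average the two breaking bonds stand at 62% of their change in bond order at the transition state. The blind forecast that the transition state would be central does not hold: the transition state is late.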